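`CC(C)(C)/[CH:5]=[CH:7]/[CH:4]=[CH:3]\[CH:9]=[C:6]=O`

A tert-butyl group sits on C5 and an oxygen on C6, the two ends of the unsaturated chain in `CC(C)(C)/[CH:5]=[CH:7]/[CH:4]=[CH:3]\[CH:9]=[C:6]=O`. C6 is the central carbon of a ketene, with double bonds to C9 and to the oxygen. Along the chain, C3-C4 is drawn cis, with C7 and C9 on the same side of it. C5-C7 is drawn trans, with the tert-butyl group and C4 on opposite sides. The other side of the step is `CC(C)(C)[C@@H:5]1[CH:7]=[CH:4][CH:3]=[CH:9][C:6]1=O`.

As drawn, from left to right, this step is a six-electron ring closure of a dienylketene to a cyclohexa-2,4-dienone.

Which bond is new on the product side? C6-C5 forms between the two chain ends and closes a six-membered ring of C5, C7, C4, C3, C9 and C6.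

Which bonds are gone? No bond is drawn as broken outright. C5-C7, C3-C4 and C6-C9 each drop to a single bond.

Which bonds take up the new double bonds? C4-C7 rises to a double bond, and C3-C9 rises to a double bond. The two new double bonds stand in the ring, and C3-C4 lies between them.

What do the two reacting carbons become? C5, a doubly bonded chain carbon on the left, is a stereocentre on the right, drawn as one configuration, and it bears the tert-butyl group next to the ring ketone. C6 is that ketone carbon.

Both reaction energies are differences between the reactant and the product, each at its lowest located minimum, product side less reactant side; a single level serves throughout, B3LYP-D3(BJ)/def2-SVP in the gas phase, for geometries and harmonic frequencies too; in this class one molecule becomes another; 298.15 K, every species an ideal gas at 1 atm. For this step the calculation gives a reaction energy of -23.2 kcal/mol in electronic energy and of -18.0 kcal/mol in free energy: its correction is +5.2 kcal/mol. Zero-point energy and thermal enthalpy give +1.3 kcal/mol of the correction, the entropy term +3.9 kcal/mol. Over 14,077 computed steps of every class in which one molecule becomes another (up to 26 non-hydrogen atoms), the median correction is 0.0 kcal/mol, four in five from -1.7 kcal/mol to +2.8 kcal/mol; a step of an unknown class can go by its electronic reaction energy alone, give or take 2.8 kcal/mol. Counting this class alone, 127 steps give a median correction of +3.4 kcal/mol, four in five between +2.6 kcal/mol and +4.3 kcal/mol; this step's own correction lies over that range. With the class known, add 3.4 kcal/mol to a further step's electronic reaction energy to get the one in free energy, with a margin of 0.9 kcal/mol, as far as that range reaches from the median; it is the correction's spread that the margin measures: how accurate the reaction energy is at this level is another matter. On this step the coarser rule adds nothing: -23.2 kcal/mol against -18.0 kcal/mol computed, 5.2 kcal/mol apart, outside the coarser rule's margin of 2.8 kcal/mol. With the class known, -23.2 kcal/mol plus 3.4 kcal/mol comes to -19.8 kcal/mol, which leaves 1.8 kcal/mol to the computed -18.0 kcal/mol, outside the class's margin of 0.9 kcal/mol; here the class's rule comes nearer.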